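The methyl member: `Fc1ccc([C:3]#[N+:1][O-:7])cc1.C[C:8]#[CH:6]>>C[c:8]1[c:3](-c2ccc(F)cc2)[n:1][o:7][cH:6]1`

The ethoxy member: `Fc1ccc([C:3]#[N+:1][O-:7])cc1.CCO[C:8]#[CH:6]>>CCO[c:8]1[c:3](-c2ccc(F)cc2)[n:1][o:7][cH:6]1`

One class holds both reactions shown: taken from left to right as drawn, either one is a 1,3-dipolar cycloaddition of a nitrile oxide to an alkyne.

One group is swapped between the two: C8 bears a methyl group in the methyl member and an ethoxy group, attached through its oxygen, in the ethoxy member. Left-hand side, both members: two separate molecules. One is the nitrile oxide, with C3, N1 and O7 in a row, a fluorophenyl ring on C3, a formal plus charge on N1 and a formal minus charge on O7. The other is the alkyne, with a triple bond between C8 and C6 and a hydrogen on C6. Right-hand side, both members: one molecule, with a ring of five atoms running C3, N1, O7, C6, C8 and no formal charges. The right-hand side has two bonds that the left-hand side lacks: C3-C8 and O7-C6. It has no triple bond: C3-N1 and C8-C6, both triple on the left-hand side, are ring bonds there. The swapped group stands directly on an atom whose bonds change. On the left-hand side that atom is the alkyne carbon C8. On the right-hand side it is the ring carbon C8, bonded to C3 and C6.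

Two reaction energies within 1.0 kcal/mol of each other are too close to call; otherwise the more negative one is named as the lower; the four reaction energies are electronic energies, computed at B3LYP-D3(BJ)/def2-SVP; both reaction energies are defined alike: the difference between the separate, relaxed molecules of the two sides, with the left-hand side subtracted; the four numbers rest on the structures optimised in the gas phase.

In the gas phase, -78.0 kcal/mol is computed as the reaction energy of the methyl member, -84.7 kcal/mol as that of the ethoxy member: the ethoxy member is lower in reaction energy by 6.7 kcal/mol.

Taken in a conductor-like polarizable continuum model of acetonitrile, the reaction energy is -76.3 kcal/mol in the methyl member's case and -82.4 kcal/mol in the ethoxy member's; the ethoxy member's reaction energy is the lower of the two, by 6.1 kcal/mol.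

On paper, the ethoxy member's reaction forwards and the methyl member's backwards add up to an exchange, whose energy is the ethoxy member's reaction energy less the methyl member's.

The methyl member's reaction energy shifts by +1.7 kcal/mol between the gas phase and the conductor-like model of acetonitrile; the ethoxy member's shifts by +2.3 kcal/mol: the difference goes from -6.7 kcal/mol to -6.1 kcal/mol, a change of 0.6 kcal/mol.

From 82 reactions of this class 101 pairs were formed and counted: by size, reaction energies shift by 2.1 kcal/mol in the median and differences change by 0.4 kcal/mol; eight in ten differences change by no more than 0.9 kcal/mol; 61 pairs can be ranked in the gas phase, and in the conductor-like model of acetonitrile the ranking is unchanged in 55, reversed in none and lost, as too close, in 6; this pair is part of that count.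

Looking ahead to the next pair of this class, the difference in the conductor-like model of acetonitrile can be put equal to the one in the gas phase, a rule that is off by 0.9 kcal/mol or less eight times out of ten; the ranking is kept in 55 of 61 ranked pairs; single reaction energies are shifted at least twice as much, 2.1 kcal/mol against 0.4 kcal/mol in the median; the accuracy of the continuum model is not what these counts test.

This pair: a change of 0.6 kcal/mol in the difference, within the 0.9 kcal/mol that covers eight pairs in ten; the ethoxy member stays the lower member, in the gas phase and in the conductor-like model of acetonitrile.

How often such an estimate holds was counted on some computed cases of the class; for further cases it may hold less often.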